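In the reaction `N[O:7][C:1](=O)[N:2]=[C:3](N)N>>N[O:7][C:3](N)(N)[N:2]=[C:1]=O`, the bond to be made is C3-O7 and the bond to be broken is C1-O7. A class means here the same pattern of bonds that form, break or change their order, between the same elements; its members are steps of two public data sets, computed anew. The reactant is an open-chain, uncharged molecule with no ring as drawn. At one end stands an aminooxy group: an amino nitrogen bonded to O7, and O7 bonded to the carbonyl carbon C1. C1 carries three neighbours: O7, the carbonyl oxygen, and N2, which is joined to it by a single bond. N2 bears no hydrogen and is joined to C3 by a double bond. C3 carries two amino groups, which gives it three nitrogen neighbours in all, the arrangement of a guanidine with an acyl group on N2. The two carbons C1 and C3 are both bonded to N2, and O7 is bonded to C1 alone as drawn. In this step the aminooxy group shifts from C1 to C3. C3-N2 drops to a single bond, and C1-N2 rises to a double bond. At the saddle point the reacting atoms C1, N2, C3 and O7 form a ring of four atoms. The two amino groups on C3, the carbonyl oxygen on C1 and the amino nitrogen on O7 remain in place throughout. New in the product is an isocyanate group: C1 now bears two double bonds, one to N2 and one to the carbonyl oxygen. C3 now bears four single bonds, to O7, to N2 and to the two amino nitrogens. Barriers from the minimum at the reactant end of the path, in electronic energy, in the gas phase, on geometries optimised at B3LYP-D3(BJ)/def2-SVP. Between M06-2X/def2-TZVP and ωB97M-V/def2-TZVP this step's barrier moves by -3.6 kcal/mol: from 42.7 kcal/mol to 39.1 kcal/mol. The class's own record, 72 steps computed alike: a median move of -3.7 kcal/mol, eight of ten from -4.5 kcal/mol to -2.5 kcal/mol: this step lies inside that span. The barrier at M06-2X/def2-TZVP with the class's median added came within 1.2 kcal/mol of the barrier at ωB97M-V/def2-TZVP in eight of ten or more of these steps: allow for as much on a next step of the class. This step's own sum, 39.0 kcal/mol, misses its barrier at ωB97M-V/def2-TZVP by 0.1 kcal/mol: within the allowance; taken as it is, the barrier at M06-2X/def2-TZVP misses that at ωB97M-V/def2-TZVP by 3.6 kcal/mol; this step is one of the 72 steps counted.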